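Take a look at this step with me, and read it from left to right: `Brc1c(cc([nH]1)/C=C/C(=O)c1cc[cH:8][cH:2][c:3]1O)Br.F[C:9](F)F>>C(=C\C(C1=CC=[CH:8][C@@H:2]([C:9](F)(F)F)[C:3]1O)=O)/c1[nH]c(c(Br)c1)Br`. The forecaster thought at once of a strongly electrophilic radical attacking an aromatic ring carbon. What happens here is an addition of a small carbon radical to a ring carbon of a six-membered aromatic ring.

What can you read off the drawing? The substrate has a six-membered ring with a hydroxyl group on C3, and the neighbouring ring carbon on the other side carries the enone chain with its dibromopyrrole. C9 is the radical carbon with its three fluorines, and C2 is the ring carbon that it attacks. One bond forms, C2-C9, and none breaks. In the product as drawn, C2 bears the trifluoromethyl group, and C2-C3 and C8-C2 each drop to a single bond.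

So what should this cost? The forecaster reasoned that the only real cost would be a partial loss of the ring's aromatic character. It expected the forming sigma bond to repay this early. Does the hydroxyl group matter? The forecaster argued that the hydroxyl group would enrich C2 in electrons, and that this should suit an electron-poor radical. It expected this activation to bring the barrier slightly under that of the same radical adding to plain benzene. Where does that put the transition state? The forecaster concluded that it should be early. It expected C2-C9 to remain well beyond its length in the product. C2 should have only begun to pyramidalize there.

Now turn to the calculation. From here on, the scale is gas-phase electronic energy, from the isolated molecules. The neural network potential OrbMol v2 produced both energies and geometries.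

What is the barrier, then? The calculation returns a barrier of 3.0 kcal/mol. The blind forecast of 2.5 kcal/mol for the barrier lies 0.5 kcal/mol under the calculated value. The barrier belongs to a single starting conformer.

And the energy between the two sides? The calculation puts the step at a reaction energy of -23.9 kcal/mol, between the separated, relaxed molecules of both sides.

Now look at the ring bonds around C2. The structures have a C2-C3 separation of 1.39 Å at the reactant end of the path and C8-C2 at 1.38 Å at the path's reactant end. Beside them stand C2-C3 at 1.42 Å in the transition state and C8-C2 at 1.41 Å in the transition structure. Then come C2-C3 at 1.51 Å in the path's last minimum and C8-C2 at 1.50 Å at the product end.

That leaves the new bond. What separates C2 and C9? The calculation shows C2-C9 measuring 1.53 Å at the product end and C2-C9 at 2.21 Å in the transition state. The forecast of 2.35 Å for C2-C9 is 0.14 Å longer than the calculated value. The potential approximates ωB97M-V/def2-TZVPD. To agree with DFT on like steps, the energy of the separated reactants was raised by four tenths of a kcal/mol.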